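`C=[CH:5][N:3](N)[C:7](=C)[OH:6]`

Four atoms carry the whole change: N3, C5, O6 and C7, and at the saddle point they form a ring of four. I start from `C=[CH:5][N:3](N)[C:7](=C)[OH:6]`. N3 holds a vinyl group through C5. N3 also holds C7, and C7 bears the hydroxyl oxygen O6 and a methylene end. An amino group sits on N3 and stays there.

Now I read the products. One is `C=[CH:5][OH:6]`. Here C5 is bonded to O6. The other is `C=[C:7]=[N:3]N`. Here C7 is doubly bonded to N3 and has no oxygen any more.

I commit to the bond list. C5-O6 forms. N3-C5 breaks. C7-O6 breaks. N3-C7 rises to a double bond. The hydroxyl group moves as a whole, from C7 across to C5, and the molecule splits into two fragments. That is one bond made and two bonds lost, all in the same step.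

The whole reaction, written out, is `C=[CH:5][N:3](N)[C:7](=C)[OH:6]>>C=[CH:5][OH:6].C=[C:7]=[N:3]N`.

The saddle point and the minima on both sides were optimised at B3LYP-D3(BJ)/def2-SVP in the gas phase. The other levels are single points on those geometries.

What is open? How high is the barrier of this step? What does going to each of the other levels do to that number? How does the reaction energy come out at each level?

I need a convention before any energy. Here energies are given in electronic energy at B3LYP-D3(BJ)/def2-SVP in the gas phase, unless something else is named, and a barrier is counted from the minimum at the reactant end of the path.

I take the shifts before the barriers, level by level. For the one level the calculation finds that going from B3LYP-D3(BJ)/def2-SVP to M06-2X/def2-TZVP//B3LYP-D3(BJ)/def2-SVP, in electronic energy in the gas phase, raises the barrier, counted from the minimum at the reactant end of the path, by 1.3 kcal/mol. For the other level, going from B3LYP-D3(BJ)/def2-SVP to ωB97M-V/def2-TZVP//B3LYP-D3(BJ)/def2-SVP, in electronic energy in the gas phase, moves the barrier, counted from the minimum at the reactant end of the path, by 0.5 kcal/mol, which counts as about the same.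

Now the barriers themselves, in that order of levels. Computed, on the geometries optimised at B3LYP-D3(BJ)/def2-SVP, the saddle point's and those of the minima on both sides, the barrier in electronic energy above the minimum at the reactant end of the path in the gas phase comes to 85.9 kcal/mol at B3LYP-D3(BJ)/def2-SVP, 87.2 kcal/mol at M06-2X/def2-TZVP and 85.4 kcal/mol at ωB97M-V/def2-TZVP.

The reaction energies come next, and I keep them apart. At the geometry's own level the step has a reaction energy in electronic energy between the minima at the two ends of the path at B3LYP-D3(BJ)/def2-SVP in the gas phase that comes to 23.1 kcal/mol. The next level yields a reaction energy in electronic energy between the minima at the two ends of the path at M06-2X/def2-TZVP//B3LYP-D3(BJ)/def2-SVP in the gas phase that comes to 22.2 kcal/mol. The remaining level gives a reaction energy in electronic energy between the minima at the two ends of the path at ωB97M-V/def2-TZVP//B3LYP-D3(BJ)/def2-SVP in the gas phase that comes to 22.0 kcal/mol.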